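In `COC(OC)/[CH:5]=[S+:9]/[O-:4].FC(F)(F)[C:8]#[CH:7]>>COC(OC)[C@H:5]1[S:9][O:4][CH:7]=[C:8]1C(F)(F)F`, C5 carries one hydrogen and a dimethoxymethyl group, and it is joined by a double bond to S9. S9 carries O4, and the drawing places a formal positive charge on S9 and a formal negative charge on O4. The second partner is a terminal alkyne: C7 carries one hydrogen, and C8 carries the trifluoromethyl group. Both methoxy groups stand on the carbon next to C5, and the three fluorines stand on the carbon next to C8. The sulfur-bearing partner therefore offers a chain of three atoms, C5, S9 and O4, with a carbon at one end and an oxygen at the other. The alkyne offers two atoms, C7 and C8. Joining the two ends of the chain to the two alkyne carbons closes a ring, and two pairings can be drawn. The pairing in this reaction takes C5 to C8 and O4 to C7, so the carbon with the dimethoxymethyl group meets the carbon with the trifluoromethyl group, and the oxygen meets the carbon that carries hydrogen. C5-C8 and O4-C7 are the two new bonds, and they form in the same step. The product is a ring of five atoms, in the order C5, S9, O4, C7, C8. In it C5-S9 is a single bond, C8-C7 is a double bond, and both formal charges are gone. S9-O4 is drawn as a single bond on both sides of the arrow. C5 is a stereocentre in the product, with the hydrogen, the dimethoxymethyl group, S9 and C8 as its four neighbours. At the saddle point the reacting atoms form a ring of five atoms.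

No structure was relaxed in a solvent: each number there rests on single points at the gas-phase geometries and is set against the gas phase; energies are electronic, at B3LYP-D3(BJ)/def2-SVP, the barrier counted from the complex of the two partners; 0.5 kcal/mol or less counts as about the same. For this step the calculation finds a barrier of 14.3 kcal/mol in the gas phase. Acetonitrile raises the barrier by 1.2 kcal/mol in the conductor-like model and raises it by 0.8 kcal/mol in SMD. C8 keeps its trifluoromethyl group through the step. Toluene raises the barrier by 0.7 kcal/mol in the conductor-like model and raises it by 0.5 kcal/mol in SMD: the second counts as about the same as in the gas phase. Acetonitrile and toluene leave the barrier about where the other does, 0.5 kcal/mol apart, both in the conductor-like model. Charges are IAO charges. The labelled atoms are C5, S9 and O4 of the sulfur-bearing partner and C7 and C8 of the alkyne: C5-C8 and O4-C7 form, C5-S9 drops to a single bond and C8-C7 drops to a double bond. The labelled atoms bear 0.40 e less charge, whatever its sign, at the transition state than at the reactant end of the path. Of every 100 steps computed alike whose labelled atoms bear over 0.10 e less charge, signs aside, at the transition state, acetonitrile in the conductor-like model lowers the barrier in 31, leaves it about the same in 35 and raises it in 34: this step is one of the 34 with the higher barrier; in SMD acetonitrile raises this step's barrier. A basis as small as def2-SVP describes oxidised sulfur poorly. This step's gas-phase barrier is better taken from ωB97M-V/def2-TZVP, which on the same geometries gives 23.0 kcal/mol.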